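How far along its path does the saddle point of this step lie, and does the step go with its class?

Let us take that slowly, and begin at the reactant end of the path, where every bond is still as drawn. The molecule there is `N#CC[C:2]1=[CH:7][CH2:3][O:5][C:4](=O)[CH2:1]1`, and the step as a whole is `N#CC[C:2]1=[CH:7][CH2:3][O:5][C:4](=O)[CH2:1]1>>N#CC[C:2]([CH:7]=[CH2:3])=[CH2:1].O=[C:4]=[O:5]`. The step drawn here, read from left to right, is a retro-hetero-Diels-Alder loss of carbon dioxide from a 3,6-dihydro-2-pyranone to a diene.

Walk round the reactant with me. It holds a six-membered ring of five carbons and one oxygen. Starting from C2, the ring runs to C7, then C3, then O5, then C4, then C1, and back to C2. C2 and C7 share the one carbon-carbon double bond of the ring. C7 carries one hydrogen. C3 is a methylene carbon bonded to the ring oxygen O5. C4 is the carbonyl carbon of the ester group: besides O5 it holds a second oxygen, doubly bonded and outside the ring. C1 is another methylene carbon, and it stands between the carbonyl carbon C4 and the alkene carbon C2.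

Now look at what the reacting atoms bear. The one substituent on the ring stands on C2: a side chain made of a methylene carbon carrying the cyano group. That side chain is therefore bonded directly to a reacting atom, and C1 and C7 are its neighbours in the ring. C7, C3 and C1 bear only hydrogens beyond their ring bonds.

Next, the bonds. Two bonds break: C1-C4 and C3-O5. No bond forms between atoms that are apart in the reactant. Everything else is a change of order. C1-C2 rises to a double bond. C7-C3 rises to a double bond. C2-C7 drops to a single bond. O5-C4 rises to a double bond.

So the ring is gone and one molecule has become two. The four carbons C1, C2, C7 and C3 leave as one chain, the diene, with methylene ends at C1 and C3. The side chain stays on C2, an inner carbon of that chain, and its own bonds are drawn alike on both sides. C4 leaves with O5 and the carbonyl oxygen as carbon dioxide.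

A bond's progress is the share made of its change in Wiberg bond order from end to end of the path; the energies, electronic, in the gas phase, at B3LYP-D3(BJ)/def2-SVP, count from the minimum at the reactant end of the path. 40.5 kcal/mol is the barrier, +0.6 kcal/mol the reaction energy. The saddle point in numbers: C1-C4 1.78 Å (bond order 0.61) and C3-O5 2.20 Å (bond order 0.28). The 409 steps of its class, computed alike, have a median of 53% for how far the two breaking bonds have come at the saddle point, and eight of ten lie between 50% and 56%; here it is 54% on the mean: this step lies inside that span. Halved at the median of their reaction energies, -0.4 kcal/mol, these steps show a median of 53% at the saddle points of the half with the lower reaction energies and of 54% in the other half: within a point of each other: in this class the two halves do not part; this step is of the half with the higher reaction energies. Beside two other classes computed alike, from the most downhill on, each with its median reaction energy and the median of how far the bonds have come at its saddle points: 120 steps of the kind a 1,3-dipolar cycloaddition of an azomethine imine to an alkene: -37.5 kcal/mol, 31%; 43 steps of the kind a 4 pi electrocyclic ring closure of a pentadienyl cation: -19.5 kcal/mol, 29%; this step's own class, 409 steps: -0.4 kcal/mol, 53%. Over the steps of this step's class the bond in C1-C4's place is the further along at the saddle point in 0 of every 100, the one in C3-O5's place in 100; in 0 the two are level or no call can be made; in this step C3-O5 is the further along. A next step of this step's class has 3 points to allow for around the class's median: eight of ten or more of its steps keep within that.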